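`COC(=O)c1ccc([C:1](=[O:2])[SiH:6](C)C)cc1`

The question: which bonds differ between the two structures of this step, what stands at the reacting atoms, and what does the calculation attach to the change?

As drawn, the reacting carbon C1 stands on a benzene ring that bears a methyl ester group at the para position, and Si6 is the centre of a dimethylsilyl group: `COC(=O)c1ccc([C:1](=[O:2])[SiH:6](C)C)cc1>>COC(=O)c1ccc([C:1][O:2][SiH:6](C)C)cc1`. The step drawn here, read from left to right, is a 1,2-shift of silicon from carbon to oxygen in an acylsilane.

The reactant, `COC(=O)c1ccc([C:1](=[O:2])[SiH:6](C)C)cc1`, has a carbonyl group in which C1 is double-bonded to O2, and C1 is also bonded to Si6. O2 has no further bond in this structure. The product, `COC(=O)c1ccc([C:1][O:2][SiH:6](C)C)cc1`, is an isomer of the reactant. On the product side Si6-O2 is a new bond, and Si6-C1 is gone. C1-O2 drops to a single bond. In the reactant C1 is the central atom of the labelled chain of O2, C1 and Si6; in the product O2 is the central atom of that chain. The valence count at C1 is four in the reactant and two in the product, where C1 is drawn as a carbene carbon with no hydrogen. At O2 the count is two on each side, as a double bond in the reactant and as two single bonds in the product. No atom carries a formal charge on either side.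

Geometries, harmonic frequencies and energies are all computed at B3LYP-D3(BJ)/def2-SVP in the gas phase; the class is one in which one molecule becomes another; the two reaction energies told here are taken between the reactant and the product, each at its lowest located minimum, as the product side's energy less the reactant side's. This step has an electronic reaction energy of 30.9 kcal/mol; with zero-point energy it stands at 30.1 kcal/mol: a correction of -0.8 kcal/mol. The correction is a change in zero-point energy, the energy that every vibration keeps even at absolute zero: no molecule is gained or lost here, so the correction reflects stiffer or softer vibrations, not more or fewer of them. For the 14,077 computed steps of whatever class in which one molecule becomes another, the largest with 26 non-hydrogen atoms, the correction has a median of 0.0 kcal/mol, and four in five lie between -0.9 kcal/mol and +1.8 kcal/mol; for a step whose class is not counted, that gives: the electronic reaction energy as it stands, margin 1.8 kcal/mol. In this one class 105 steps are counted: median correction -0.7 kcal/mol, four fifths of them between -0.9 kcal/mol and -0.3 kcal/mol; this step lies inside that range. To estimate the reaction energy with zero-point energy of a further step of this class, take 0.7 kcal/mol off its electronic reaction energy and allow 0.4 kcal/mol (how far that range reaches from its median); it is the correction's spread that the margin measures: how accurate the reaction energy is at this level is another matter. Here the rule by the count of molecules leaves 30.9 kcal/mol as it stands, and the calculation gives 30.1 kcal/mol: a gap of 0.8 kcal/mol, inside that rule's margin of 1.8 kcal/mol. The class's rule on this step: 30.9 kcal/mol less 0.7 kcal/mol gives 30.2 kcal/mol, 0.1 kcal/mol from the computed 30.1 kcal/mol, inside the class's margin of 0.4 kcal/mol; on this step the class's rule is the closer of the two.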